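`CC[c:7]1nc[cH:9][n:4][n:3]1.c1coc(C[C:5]#[CH:1])n1`

The bonds to make are C7-C5 and C9-C1, and the bonds to break are C7-N3 and N4-C9, all in this reaction: `CC[c:7]1nc[cH:9][n:4][n:3]1.c1coc(C[C:5]#[CH:1])n1>>CC[c:7]1nc[cH:9][cH:1][c:5]1Cc1ncco1.[N:4]#[N:3]`. As drawn, from left to right, this step is a Diels-Alder reaction of a triazine or pyridazine with an alkyne in which dinitrogen leaves in the same kinetic step. From the saddle point the path followed at this level leads down to the aromatic ring and dinitrogen and passes the bicyclic adduct's geometry without stopping at a minimum. The triazine is `CC[c:7]1nc[cH:9][n:4][n:3]1`, a six-membered ring. Going round from C7, the ring runs to N3, N4 and C9, then to an unlabelled carbon bearing a hydrogen, then to an unlabelled nitrogen that closes back onto C7. C7 bears the ethyl group, C9 bears one hydrogen, and N3 and N4 are bonded to each other and bear nothing. The alkyne is `[CH:1]#[C:5]Cc1ncco1`. C1 is its end carbon and bears one hydrogen. C5 is its inner carbon and bears a methylene group, and that methylene is joined to the oxazole ring at the carbon bonded to both the ring oxygen and the ring nitrogen. Opening C7-N3 and N4-C9 takes N3 and N4 out of the ring as dinitrogen, and N3-N4 rises to a triple bond. New in `CC[c:7]1nc[cH:9][cH:1][c:5]1Cc1ncco1` is a six-membered pyridine ring, with C5 and C1 standing where N3 and N4 stood, and C5-C1, the triple bond of the alkyne, is now a ring bond. C7 now bears the ethyl group and is bonded to C5, which bears the methylene link to the oxazole, and C9 and C1, each with its hydrogen, are bonded to each other. Both barriers are electronic energies in the gas phase, counted from the separated molecules, on geometries from B3LYP-D3(BJ)/def2-SVP. +4.9 kcal/mol: by so much this step's barrier moves from B3LYP-D3(BJ)/def2-SVP, 19.5 kcal/mol, to ωB97M-V/def2-TZVP, 24.4 kcal/mol. The moves of 296 steps computed alike in its class have the median +4.1 kcal/mol; the middle eight tenths reach from +3.0 kcal/mol to +6.4 kcal/mol: this step lies inside that span. Take what B3LYP-D3(BJ)/def2-SVP gives for the barrier of a next step computed alike, add the class's median, and the result estimates the ωB97M-V/def2-TZVP barrier within an allowance of 2.3 kcal/mol: eight of ten or more of the steps counted came within the allowance. With no median added, this step's two barriers, 19.5 kcal/mol and 24.4 kcal/mol, are 4.9 kcal/mol apart; after the median is added the sum, 23.6 kcal/mol, stands 0.8 kcal/mol away, within the allowance. This step is one of the 296 steps counted.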